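The ring of atoms in which the bonds change draws on both molecules of the reaction, written here with labels on the reacting atoms: `COC(OC)/[CH:2]=[S+:7]/[O-:5].C[C:8]#[C:6]Br>>COC(OC)[C@@H:2]1[S:7][O:5][C:8](C)=[C:6]1Br`. The step drawn here, read from left to right, is a 1,3-dipolar cycloaddition of a sulfine (a thiocarbonyl oxide) to an alkyne. Three of the reacting atoms come from the sulfine `COC(OC)/[CH:2]=[S+:7]/[O-:5]`, where they stand in a chain: C2, S7 and O5. C2 is doubly bonded to S7, S7 carries the formal positive charge, and O5, the terminal oxygen, carries the formal negative charge. Two of the reacting atoms come from the alkyne `C[C:8]#[C:6]Br`: C8 and C6, joined by a triple bond. At the saddle point these five atoms form a ring, which runs C2, S7, O5, C8, C6 and back to C2.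

Each reacting atom has its own neighbours. C2 bears one hydrogen and a dimethoxymethyl group, whose central carbon holds two methoxy groups and a hydrogen of its own. That central carbon stands next to C2 and has no bond on the list of changes. S7 and O5 bear no further group. C8 bears a methyl group and C6 a bromine atom, so the two ends of the triple bond carry different substituents.

Two bonds form. C2-C6 is a new bond between the sulfine carbon and the alkyne carbon that bears bromine. O5-C8 is a new bond between the sulfine oxygen and the alkyne carbon that bears the methyl group. C2-S7 drops to a single bond, and C6-C8 drops to a double bond. S7-O5 is drawn as a single bond on both sides of the arrow. The drawn product `COC(OC)[C@@H:2]1[S:7][O:5][C:8](C)=[C:6]1Br` shows no formal charge on S7 or O5. Bromine stays on C6, the methyl group on C8 and the dimethoxymethyl group on C2. C8 and C6 each have two neighbours in the alkyne and three in the product, and C2 has three neighbours in the sulfine and four in the product: hydrogen, the dimethoxymethyl group, S7 and C6. Sulfur is the one reacting atom that receives no new bond, and in the product it is bonded to C2 and O5 alone.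

At B3LYP-D3(BJ)/def2-SVP in the gas phase: electronic energies, counted from the complex of the two partners; a bond's progress is the share made of its change in Wiberg bond order between the path's two ends. The barrier comes to 17.4 kcal/mol, the reaction energy to -64.7 kcal/mol. The saddle point in numbers: C2-C6 2.25 Å (bond order 0.32) and O5-C8 2.25 Å (bond order 0.24). At the saddle point the two forming bonds have come 27% of their way on the mean; its class, 405 steps computed alike, has a median of 30%, with eight of ten from 28% to 31%: this step lies at the lower edge of that span, within a point of its end. Up to a reaction energy of -57.5 kcal/mol, their median, these steps make up the more downhill half, with saddle points at a median of 29%; the other half at 30%: within a point of each other: in this class the two halves do not part; this step is of the more downhill half. Three classes computed alike, in the order of their median reaction energies, each with that median and with the median of how far the bonds have come at its saddle points: this step's class, 405 steps: -57.5 kcal/mol, 30%; a four-electron ring opening of a 2H-oxete, 209 steps: -27.6 kcal/mol, 48%; a loss of dinitrogen from a 2,5-disubstituted tetrazole to a nitrile imine, 74 steps: +20.4 kcal/mol, 68%. In this step's class the bonds have come within 2 points of the class's median in eight of ten or more of the steps: so much to allow for on a next step of the class. A basis as small as def2-SVP describes oxidised sulfur poorly. With the geometries unchanged, a better level, ωB97M-V/def2-TZVP, gives this step a barrier of 24.7 kcal/mol and a reaction energy of -56.0 kcal/mol. At ωB97M-V/def2-TZVP the median reaction energy for this step's class would be about -50 kcal/mol in place of -57.5 kcal/mol.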